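In the step `O=[C:5]=[C:1](Cl)Cl.CC[C:7]#[C:6]COC>>CC[C:7]1=[C:6](COC)[C:1](Cl)(Cl)[C:5]1=O`, two bonds have to be made: C1-C6 and C5-C7. No pair of atoms comes apart as drawn, yet C1-C5 drops to a single bond, and C7-C6, a triple bond in the reactant, stands as a double bond in the product. The step drawn here, read from left to right, is a [2+2] cycloaddition of a ketene with an alkyne to a cyclobutenone.

Which atoms meet? C1 holds the two chlorine atoms and C5 holds the oxygen. C6 holds the methoxymethyl group and C7 the ethyl group. The carbon with the two chlorines therefore joins the carbon with the ether side chain, while the carbon with the oxygen joins the carbon with the ethyl group. The new ring has four atoms: C1, C5, C7 and C6.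

Where do the numbers for this step stand? The saddle point and the minima on both sides were optimised at B3LYP-D3(BJ)/def2-SVP in the gas phase, and every other level here is a single point on those geometries. What follows is electronic energy at B3LYP-D3(BJ)/def2-SVP in the gas phase, with each barrier counted from the separated molecules, wherever nothing else is named.

How far does each other level shift the barrier? Begin by keeping the functional of the geometry's own level and exchanging only its basis set. As a single point, in electronic energy in the gas phase, the change from B3LYP-D3(BJ)/def2-SVP to B3LYP-D3(BJ)/6-31G(d)//B3LYP-D3(BJ)/def2-SVP lowers the barrier, counted from the separated molecules, by 1.4 kcal/mol. Now the other functional enters, on that same basis set. Here, in electronic energy in the gas phase, the change from B3LYP-D3(BJ)/def2-SVP to M06-2X/6-31G(d)//B3LYP-D3(BJ)/def2-SVP raises the barrier, counted from the separated molecules, by 3.4 kcal/mol. Two basis sets remain with this functional. The next single point tells us that in electronic energy in the gas phase, the change from B3LYP-D3(BJ)/def2-SVP to M06-2X/6-311+G(d,p)//B3LYP-D3(BJ)/def2-SVP raises the barrier, counted from the separated molecules, by 4.5 kcal/mol. In the final case, in electronic energy in the gas phase, the change from B3LYP-D3(BJ)/def2-SVP to M06-2X/def2-TZVP//B3LYP-D3(BJ)/def2-SVP raises the barrier, counted from the separated molecules, by 6.9 kcal/mol.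

How high is the barrier itself in each case? The reference is a 4.3 kcal/mol barrier in electronic energy above the separated molecules at B3LYP-D3(BJ)/def2-SVP in the gas phase. The single point that keeps the functional yields a 2.9 kcal/mol barrier in electronic energy above the separated molecules at B3LYP-D3(BJ)/6-31G(d)//B3LYP-D3(BJ)/def2-SVP in the gas phase. With the other functional, the calculation arrives at a 7.7 kcal/mol barrier in electronic energy above the separated molecules at M06-2X/6-31G(d)//B3LYP-D3(BJ)/def2-SVP in the gas phase. The next basis set gives an 8.8 kcal/mol barrier in electronic energy above the separated molecules at M06-2X/6-311+G(d,p)//B3LYP-D3(BJ)/def2-SVP in the gas phase. The final one gives an 11.2 kcal/mol barrier in electronic energy above the separated molecules at M06-2X/def2-TZVP//B3LYP-D3(BJ)/def2-SVP in the gas phase.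

What of the far end of the path, where the four-membered ring stands finished? The same sequence applies. It opens with a -62.3 kcal/mol reaction energy in electronic energy between the separate, relaxed molecules of the two sides at B3LYP-D3(BJ)/def2-SVP in the gas phase. Next comes a -63.7 kcal/mol reaction energy in electronic energy between the separate, relaxed molecules of the two sides at B3LYP-D3(BJ)/6-31G(d)//B3LYP-D3(BJ)/def2-SVP in the gas phase. The other functional then has a -62.7 kcal/mol reaction energy in electronic energy between the separate, relaxed molecules of the two sides at M06-2X/6-31G(d)//B3LYP-D3(BJ)/def2-SVP in the gas phase. Its next basis set has a -59.2 kcal/mol reaction energy in electronic energy between the separate, relaxed molecules of the two sides at M06-2X/6-311+G(d,p)//B3LYP-D3(BJ)/def2-SVP in the gas phase. The sequence closes with a -54.7 kcal/mol reaction energy in electronic energy between the separate, relaxed molecules of the two sides at M06-2X/def2-TZVP//B3LYP-D3(BJ)/def2-SVP in the gas phase.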